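At the reactant end of the path, before any bond has started to change, the reaction is drawn as `FC(F)(F)c1cn[c:3]([N:7]=[N+:5]=[N-:2])[n:4]c1>>FC(F)(F)c1cn[c:3]2[n:7][n:5][n:2][n:4]2c1`.

As drawn, from left to right, this step is an azide-tetrazole ring closure.

What is the starting molecule? It is one neutral molecule built on a six-membered ring of four carbons and two nitrogens. The ring carries two substituents, an azido group and a trifluoromethyl group. There is no second partner, so whatever bond forms here forms within this one molecule.

What stands at the reacting atoms? C3 is a ring carbon set between N4 and the second ring nitrogen, which has no label. Its third neighbour is N7, the azido nitrogen attached to the ring. From N7 the chain runs on to N5 and ends at N2, with two double bonds as drawn. N5 bears a positive formal charge and N2 a negative one. N2 is the terminal nitrogen, bonded to N5 alone. N4 carries no substituent: its two bonds go to C3 and to a ring carbon that bears hydrogen.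

Where does the trifluoromethyl group sit? It stands on the ring carbon across from C3, so no reacting atom bears it. One ring carbon with its hydrogen lies between that position and N4.

Which bonds form and which break? N4-N2 forms: the end of the azido chain bonds to the ring nitrogen next to C3. As drawn, no bond breaks. C3 stays joined to N7, and N5 stays joined to N2, on both sides of the arrow.

What comes out at the product end? Again one molecule, with the same atoms and no formal charges as drawn. It now has two rings that share C3 and N4. The new ring is five-membered and runs C3, N7, N5, N2, N4, so it holds one carbon and four nitrogens. N4 now has three ring bonds, to C3, to N2 and to the carbon that bears hydrogen. The six-membered ring remains, and the trifluoromethyl group stands on the same carbon as in the reactant.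

At B3LYP-D3(BJ)/def2-SVP in the gas phase: electronic energies, counted from the minimum at the reactant end of the path; a bond's progress is the share made of its change in Wiberg bond order between the path's two ends. 25.4 kcal/mol is the barrier, +7.6 kcal/mol the reaction energy. At the saddle point N4-N2 measures 1.93 Å (bond order 0.48).

The 382 steps of its class, computed alike, have a median of 36% for how far the forming bond has come at the saddle point, and eight of ten lie between 23% and 39%; here it is 40%: this step lies at the upper edge of that span, within a point of its end. Halved at the median of their reaction energies, +0.9 kcal/mol, these steps show a median of 25% at the saddle points of the half with the lower reaction energies and of 38% in the other half: in this class the bonds have come less far at the saddle points of the steps with the lower reaction energies; this step is of the half with the higher reaction energies. The 87 classes computed alike, cut in three by their median reaction energies: in the most downhill third (-107.9 kcal/mol to -31.5 kcal/mol) the classes' saddle points lie at a median of 27%, in the middle third at 39%, in the third at the uphill end (-9.5 kcal/mol to +39.7 kcal/mol) at 51%; this step's class, at +0.9 kcal/mol, is of the last third; for related steps textbooks know this direction, the more downhill the earlier the saddle point, as the Hammond postulate. In this step's class the bonds have come within 13 points of the class's median in eight of ten or more of the steps: so much to allow for on a next step of the class; less far the lower that next step's reaction energy. At the more reliable ωB97M-V/def2-TZVP the median reaction energy for this step's class would be about -5 kcal/mol in place of +0.9 kcal/mol, so over half of the steps counted for it are downhill, not uphill.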